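Let us start with the drawing and look at what sits on the reacting atoms. On one side you have `CC[C:1](C)=[N+:6]=[N-:8]`. The carbon C1 carries a methyl group and an ethyl group, and it is joined to the nitrogen N6, which is joined in turn to the terminal nitrogen N8. As drawn, N6 bears the plus charge and N8 the minus charge. This molecule is the same in all eight members. On the other side stands a carbon-carbon triple bond, here as `C[C:2]#[CH:9]`. Its end C9 carries a hydrogen, and its end C2 carries a group.

What happens to these atoms? Take the methyl member, `CC[C:1](C)=[N+:6]=[N-:8].C[C:2]#[CH:9]>>CC[C@@:1]1(C)[N:6]=[N:8][C:2](C)=[CH:9]1`. C1-C9 forms and N8-C2 forms. At the transition state the reacting atoms form a ring of five atoms. C1-N6 drops to a single bond, and C9-C2 drops to a double bond. Every member shares this list of bond changes. Now look at the drawn product, `CC[C@:1]1(C)[CH:9]=[C:2](C)[N:8]=[N:6]1`. It has a ring of five atoms: C1, N6, N8, C2 and C9. C1 keeps its methyl and ethyl groups, C9 keeps its hydrogen, and the group on C2 now sits right beside N8.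

What differs, then, from member to member? Only the group on C2, and C2 is itself a reacting atom. Read the eight partners in turn: methoxymethyl in `[CH:9]#[C:2]COC`, methylthio in `[CH:9]#[C:2]SC`, hydroxymethyl in `[CH:9]#[C:2]CO`, ethyl in `[CH:9]#[C:2]CC`, methoxy in `[CH:9]#[C:2]OC`, ethoxy in `[CH:9]#[C:2]OCC`, methyl in `[CH:9]#[C:2]C` and cyclopropyl in `[CH:9]#[C:2]C1CC1`. Now sort them by the atom that stands directly on C2. Methoxy and ethoxy put oxygen there. Methylthio puts sulfur there. The other five put carbon there. Among those five, methoxymethyl and hydroxymethyl carry an oxygen with one carbon between it and C2, while ethyl, methyl and cyclopropyl carry no oxygen at all. Keep these groups in mind, as you will need them again.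

You now have some questions to put. How high is the climb in each member? Does the energy of the whole reaction change along with it? And what about the transition state itself: does a distance or a charge there change along with the climb?

Begin with the climb. For all that comes, the level is ωB97M-V/def2-TZVP//B3LYP-D3(BJ)/def2-SVP in the gas phase and the energies are given in electronic energy, unless something else is named; a barrier is counted from the separated molecules. Across the eight members, in rising order of the barrier in electronic energy above the separated molecules at ωB97M-V/def2-TZVP//B3LYP-D3(BJ)/def2-SVP in the gas phase: the hydroxymethyl member, 8.9 kcal/mol, and the methylthio member, 8.9 kcal/mol, and the methoxymethyl member, 9.3 kcal/mol, about the same; the cyclopropyl member, 11.7 kcal/mol, and the ethoxy member, 11.9 kcal/mol, and the ethyl member, 11.9 kcal/mol, about the same; the methoxy member, 13.0 kcal/mol, and the methyl member, 13.4 kcal/mol, about the same. You are working with a range of 4.5 kcal/mol between the lowest and the highest value of the barrier in electronic energy above the separated molecules at ωB97M-V/def2-TZVP//B3LYP-D3(BJ)/def2-SVP in the gas phase in the series.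

Now the reaction energies of the eight members. The calculation places them, in rising order of the reaction energy in electronic energy between the separate, relaxed molecules of the two sides at ωB97M-V/def2-TZVP//B3LYP-D3(BJ)/def2-SVP in the gas phase: the methoxy member, -69.5 kcal/mol, and the ethoxy member, -69.2 kcal/mol, about the same; the hydroxymethyl member, -62.3 kcal/mol, and the methoxymethyl member, -62.0 kcal/mol, about the same; the ethyl member, -60.7 kcal/mol, and the methylthio member, -60.4 kcal/mol, and the cyclopropyl member, -60.1 kcal/mol, and the methyl member, -60.0 kcal/mol, about the same.

Does the reaction energy go along with the barrier here?

Among the eight members, in eight of the fifteen pairs that differ in both, the lower barrier in electronic energy above the separated molecules at ωB97M-V/def2-TZVP//B3LYP-D3(BJ)/def2-SVP in the gas phase goes with the higher reaction energy between the separate, relaxed molecules of the two sides, in the other seven with the lower: the two do not go one way together; in six further pairs the barrier differs though the reaction energy does not.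

Now step inside the transition state. How far have the two new bonds come there? Before you read that, the charges are IAO charges and the bond orders are of Wiberg's kind, in the IAO basis, at B3LYP-D3(BJ)/def2-SVP. The transition state is early in all eight members. Take one member from each of your groups, sorted by the atom on C2. For carbon there, C1-C9 has covered 29% of the way to its product bond order at the transition state of the methyl member, and N8-C2 has covered 21% of the way to its product bond order. For sulfur there, C1-C9 has covered 29% of the way to its product bond order at the transition state of the methylthio member, and N8-C2 has covered 17% of the way to its product bond order. For oxygen there, C1-C9 has covered 26% of the way to its product bond order at the transition state of the methoxy member, and N8-C2 has covered 18% of the way to its product bond order.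

What about the distance between the two atoms that are about to bond at the group's own carbon? With sulfur or oxygen on C2, the optimised structures have N8-C2 measuring 2.47 Å at the transition state of the methylthio member, N8-C2 measuring 2.47 Å at the transition state of the methoxy member and N8-C2 measuring 2.49 Å at the transition state of the ethoxy member. The two groups with an oxygen one carbon out bring N8-C2 measuring 2.40 Å at the transition state of the methoxymethyl member and N8-C2 measuring 2.45 Å at the transition state of the hydroxymethyl member. The remaining three bring N8-C2 measuring 2.38 Å at the transition state of the ethyl member, N8-C2 measuring 2.39 Å at the transition state of the methyl member and N8-C2 measuring 2.40 Å at the transition state of the cyclopropyl member.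

Does the N8-C2 distance at the transition state go along with the barrier?

Among the eight members, in seven of the twelve pairs that differ in both, the lower barrier in electronic energy above the separated molecules at ωB97M-V/def2-TZVP//B3LYP-D3(BJ)/def2-SVP in the gas phase goes with the longer N8-C2 distance at the transition state, in the other five with the shorter: the two do not go one way together; in nine further pairs the barrier differs though that distance does not.

Now turn to the atom that carries the group itself. With oxygen directly on C2, the transition states carry 0.10 e on C2 at the transition state of the methoxy member and 0.10 e on C2 at the transition state of the ethoxy member. With sulfur there, you find -0.25 e on C2 at the transition state of the methylthio member. The two groups with an oxygen one carbon out bring -0.08 e on C2 at the transition state of the methoxymethyl member and -0.08 e on C2 at the transition state of the hydroxymethyl member. The remaining three bring -0.05 e on C2 at the transition state of the ethyl member, -0.05 e on C2 at the transition state of the methyl member and -0.06 e on C2 at the transition state of the cyclopropyl member.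

Does the charge on C2 at the transition state go along with the barrier?

Among the eight members, in fifteen of the sixteen pairs that differ in both, the lower barrier in electronic energy above the separated molecules at ωB97M-V/def2-TZVP//B3LYP-D3(BJ)/def2-SVP in the gas phase goes with the more negative charge on C2 at the transition state, in the other one with the more positive; in five further pairs the barrier differs though that charge does not.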